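Start with what you can read off the drawing, the groups on and next to the reacting atoms: `CC(=O)OC[CH:10]=[C:1](C)C.FC(F)(F)[C:7](=[O:9])[O:6][OH:3]>>CC(=O)OC[C@@H:10]1[C:1](C)(C)[O:3]1.FC(F)(F)[C:7]([OH:9])=[O:6]`. As drawn, from left to right, this step is an epoxidation of an alkene by a peracid (the Prilezhaev reaction).

What sits at the two alkene carbons of `CC(=O)OC[CH:10]=[C:1](C)C`? C1 carries two methyl groups and no hydrogen. C10 carries one hydrogen and a methylene group, and that methylene group is bonded to the oxygen of an acetate ester. And what is the other reactant, `[O:9]=[C:7]([O:6][OH:3])C(F)(F)F`? You are looking at trifluoroperoxyacetic acid. C7 carries a trifluoromethyl group, is double-bonded to O9 and single-bonded to O6; O6 is bonded to O3, and O3 carries H3.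

Now turn to the product side, where you meet two molecules. The first, `CC(=O)OC[C@H:10]1[O:3][C:1]1(C)C`, is an epoxide, with a three-membered ring made of C10, C1 and O3, and the drawing gives C10 a defined configuration. The second, `[O:6]=[C:7]([OH:9])C(F)(F)F`, is trifluoroacetic acid, with the former H3 on O9.

Which bonds are new? C10-O3 forms, C1-O3 forms and H3-O9 forms, three bonds in all. Which are gone? O3-O6 breaks and O3-H3 breaks. What becomes of the alkene's double bond? C10-C1 drops to a single bond. And at C7? O6-C7 rises to a double bond, and C7-O9 drops to a single bond.

Both levels are run on one set of geometries, from B3LYP-D3(BJ)/def2-SVP; electronic energies in the gas phase are used throughout; each reaction energy is taken between the separate, relaxed molecules of the two sides. At B3LYP-D3(BJ)/def2-SVP this step's reaction energy is -53.6 kcal/mol; at B3LYP-D3(BJ)/def2-TZVP it is -49.6 kcal/mol: the reaction energy shifts by +4.0 kcal/mol. Over 503 counted steps of this class, the same change of level shifts the reaction energy by +2.8 kcal/mol in the median, by +2.3 kcal/mol to +3.4 kcal/mol in eight of ten; this step, one of those counted, lies over that span. Given a further step of the class, add 2.8 kcal/mol to the value at B3LYP-D3(BJ)/def2-SVP, and the result estimates its reaction energy at B3LYP-D3(BJ)/def2-TZVP, allowing 0.6 kcal/mol, as far as that span reaches from the median; it is the shift's spread that the margin measures: how near either level comes to the true value is another matter. On this step: -53.6 kcal/mol plus 2.8 kcal/mol gives -50.8 kcal/mol; the calculation at B3LYP-D3(BJ)/def2-TZVP has -49.6 kcal/mol, a gap of 1.2 kcal/mol, outside the margin.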